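`COC(OC)[CH2:7][OH:9].CC(C)[CH:2]=[O:6]>>COC(OC)[CH:7]=[O:9].CC(C)[CH2:2][OH:6]`

`Brc1ccc([CH2:7][OH:9])cc1.CC(C)[CH:2]=[O:6]>>Brc1ccc([CH:7]=[O:9])cc1.CC(C)[CH2:2][OH:6]`

The two reactions drawn here belong to one class: read from left to right, each is an uncatalysed transfer of two hydrogens from an alcohol to a carbonyl group.

The single change between the two drawings is the group on C7. In the dimethoxymethyl member that group is a carbon bearing two methoxy groups and one hydrogen; in the 4-bromophenyl member it is a benzene ring with a bromine on the ring carbon opposite the one bonded to C7. Each member starts from a primary alcohol, in which C7 holds the hydroxyl oxygen O9, with its hydrogen H9, and the hydrogen H7. The partner in both is isobutyraldehyde, whose carbonyl group is made up of C2 and O6. In both reactions two bonds break and two form: H7-C7 and O9-H9 break, H7-C2 and H9-O6 form. C7-O9 rises to a double bond and C2-O6 drops to a single bond. The changed group sits directly on C7, an atom that loses its bond to H7, and none of the group's own bonds changes in the drawing. The products of the dimethoxymethyl member are dimethoxyacetaldehyde and isobutanol; those of the 4-bromophenyl member are para-bromobenzaldehyde and isobutanol.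

Both kinds of energy rest on the geometries computed at B3LYP-D3(BJ)/def2-SVP, and the harmonic frequencies are computed there too; a barrier means, for both members, the height above the separated molecules; the level and the medium stay the same throughout: B3LYP-D3(BJ)/def2-SVP, in the gas phase; gaps of 1.0 kcal/mol or less are left uncalled; for the free energies every molecule counts as an ideal gas at 1 atm and 298.15 K; at the saddle point the two molecules move as one: of two molecules' translation and rotation only one molecule's is left, and the free energy counts that loss where the electronic energy does not. For the dimethoxymethyl member the barrier in electronic energy is 20.6 kcal/mol, for the 4-bromophenyl member it is 16.3 kcal/mol, a gap of 4.3 kcal/mol with the 4-bromophenyl member as the lower. In free energy, the dimethoxymethyl member has a barrier of 30.1 kcal/mol and the 4-bromophenyl member one of 26.2 kcal/mol: the two lie 3.9 kcal/mol apart, and the 4-bromophenyl member has the lower barrier. From electronic energy to free energy the dimethoxymethyl member's barrier moves by +9.5 kcal/mol and the 4-bromophenyl member's by +9.9 kcal/mol; the gap, the 4-bromophenyl member's barrier less the dimethoxymethyl member's, goes from -4.3 kcal/mol to -3.9 kcal/mol: a move of 0.4 kcal/mol. Across 251 counted pairs of 227 reactions in this class, the median size of a barrier's move is 9.8 kcal/mol, that of a gap's move 0.5 kcal/mol; 0.9 kcal/mol or less is the move of eight gaps in ten; counted over the 135 pairs whose gap is called in electronic energy: the same order in free energy in 109, the other order in none, too close to call in 26; this pair is among those counted. For a further pair of this class, the gap in electronic energy stands for the gap in free energy, give or take 0.9 kcal/mol in eight cases of ten; against a gap's 0.5 kcal/mol, a barrier's own median move is 9.8 kcal/mol: twice as much or more; these numbers leave aside how near the harmonic treatment comes to the truth. The gap of this pair moves by 0.4 kcal/mol, which lies within the 0.9 kcal/mol that covers eight cases of ten; the pair's order holds: the 4-bromophenyl member has the lower barrier in electronic energy and in free energy.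

How often such an estimate holds was counted on some computed cases of the class; for further cases it may hold less often.

Outside that comparison, on the same geometries, the more reliable ωB97M-V/def2-TZVP gives electronic barriers of 29.1 kcal/mol for the dimethoxymethyl member and 25.4 kcal/mol for the 4-bromophenyl member.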